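`C[c:8]1[n:6][n:7][nH:9][cH:5]1`

Student: What does swapping the methyl group on C8 for a cyano group do to the barrier of this ring opening?

Start with the drawings. The methyl member is `C[c:8]1[n:6][n:7][nH:9][cH:5]1`, a ring of five atoms, and it opens to `[H]/[N:9]=[CH:5]/[C-:8](C)[N+:6]#[N:7]`. The cyano member is `N#C[c:8]1[n:6][n:7][nH:9][cH:5]1`, and it opens to `[H]/[N:9]=[CH:5]/[C-:8](C#N)[N+:6]#[N:7]`. In each, N9-N7 breaks. The varied group stands on C8. C8 is not an end of the breaking bond; in the ring it is joined to C5 and N6, and in the drawn product it carries a formal negative charge beside the positively charged N6.

From the structures alone, the forecaster reasoned that charge would build up on C8 as the ring opens. It thought that a cyano group could spread that charge over its own triple bond. The methyl group was expected to offer no such help and to make the open form slightly costlier. The forecaster assumed that the transition state would already look like the open chain, so the benefit of the cyano group should carry over to the barrier.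

Now to the energies, and a convention to begin with: energies are given in electronic energy at ωB97M-V/def2-TZVP//B3LYP-D3(BJ)/def2-SVP in the gas phase, unless something else is named, and a barrier is counted from the minimum at the reactant end of the path. At this level of theory, the barrier of the cyano member lies 4.6 kcal/mol below that of the methyl member. On the direction: the forecast that the cyano member would have the lower barrier holds: the barrier for the methyl member, 35.5 kcal/mol, is higher than that for the cyano member, 30.9 kcal/mol. On the size: the forecast of 5.0 kcal/mol for the gap by which the cyano member would lie below the other came out 0.4 kcal/mol too large, which counts as a hit.

Next, look at each transition state through the breaking bond. A note on terms: the bond orders are of Wiberg's kind, in the IAO basis, at B3LYP-D3(BJ)/def2-SVP. The calculation finds that the transition state is late in both members. The saddle points show N9-N7 measuring 2.22 Å at the transition state of the methyl member and N9-N7 measuring 2.24 Å at the transition state of the cyano member. Set side by side at this level, the two members are about the same in the N9-N7 distance and the share of its change in bond order that N9-N7 has made, all at the transition state.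

That leaves the place where each step ends. According to the calculation, the reaction energy in electronic energy between the minima at the two ends of the path at ωB97M-V/def2-TZVP//B3LYP-D3(BJ)/def2-SVP in the gas phase for the methyl member, 26.9 kcal/mol, is higher than that for the cyano member, 23.3 kcal/mol. What comes with the barrier in this pair?

In this pair the lower barrier at ωB97M-V/def2-TZVP goes with the lower reaction energy between the minima at the two ends of the path.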